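`C=C[C:6]#[N+:8][O-:9].CCO[C:2]#[CH:4]>>C=C[c:6]1[n:8][o:9][c:2](OCC)[cH:4]1`

`C=C[C:6]#[N+:8][O-:9].CC(C)(C)[C:2]#[CH:4]>>C=C[c:6]1[n:8][o:9][c:2](C(C)(C)C)[cH:4]1`

As drawn, from left to right, either reaction is a 1,3-dipolar cycloaddition of a nitrile oxide to an alkyne.

The single change between the two structures sits on C2 of the alkyne: the ethoxy member has an ethoxy group there, bound through its oxygen, and the tert-butyl member has a tert-butyl group, bound through its central carbon. One partner in both reactions is a nitrile oxide carrying a vinyl group: C6 bears that vinyl group and is triple-bonded to N8, which has the positive formal charge, and N8 is joined to O9, which has the negative one. The other partner is a terminal alkyne whose C4 carries the hydrogen and whose C2 carries the changed group. Two new bonds form in each reaction: C6-C4 and O9-C2. Nothing is lost from the skeleton as drawn; C6-N8 and C4-C2, both triple in the reactants, end up as bonds of the new ring. The changed group sits directly on a reacting atom, C2, which gains the bond to O9. The products are isoxazoles, five-membered rings made of C6, N8, O9, C2 and C4, with the vinyl group still in place on C6.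

Both media use one set of geometries, optimised in the gas phase; for either member a barrier is the height above the separated molecules; the barriers are given in electronic energy, all of them at B3LYP-D3(BJ)/def2-SVP; two barriers that lie 1.0 kcal/mol or less apart count as too close to call.

In the gas phase one finds a barrier of 7.1 kcal/mol for the ethoxy member and of 9.0 kcal/mol for the tert-butyl member; between the two lies a gap of 1.9 kcal/mol, the ethoxy member being the lower.

In a conductor-like polarizable continuum model of acetonitrile the barrier is 9.9 kcal/mol for the ethoxy member and 11.1 kcal/mol for the tert-butyl member: the two lie 1.2 kcal/mol apart, and the ethoxy member has the lower barrier.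

Set against the gas phase, the conductor-like model of acetonitrile moves the ethoxy member's barrier by +2.8 kcal/mol and the tert-butyl member's by +2.1 kcal/mol; the gap between the two, counted as the tert-butyl member's barrier less the ethoxy member's, changes from +1.9 kcal/mol to +1.2 kcal/mol, by 0.7 kcal/mol.

Across 342 counted pairs of 234 reactions in this class, a barrier's move has a median size of 2.0 kcal/mol, a gap's move one of 0.3 kcal/mol, and eight of ten gaps move by no more than 0.9 kcal/mol; where the gap is called in the gas phase, in 180 pairs, the order holds in the conductor-like model of acetonitrile in 152, turns in none and is too close to call in 28; this pair is among those counted.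

When a further pair of the class is taken up, the gap in the gas phase carries over to the conductor-like model of acetonitrile as it is, within 0.9 kcal/mol in eight cases of ten; the barriers themselves move at least twice as far: 2.0 kcal/mol in the median against 0.3 kcal/mol; these numbers are on the change of medium alone, not on how true the continuum model is.

The gap of this pair moves by 0.7 kcal/mol, which lies within the 0.9 kcal/mol that covers eight cases of ten; the pair's order holds: the ethoxy member has the lower barrier in the gas phase and in the conductor-like model of acetonitrile.

How often such an estimate holds was counted on some computed cases of the class; for further cases it may hold less often.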